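`C=C/[CH:8]=[N+:2](/C)[O-:9].COC[C:6](C)=[CH2:1]`

Look at the ring of five atoms in which the bonds change: C8, N2 and O9 come from one partner, C6 and C1 from the other. Walk round it and you pass from C8 to N2, on to O9, across to C1, along to C6 and back across to C8. Here is the whole step as drawn, with those atoms labelled: `C=C/[CH:8]=[N+:2](/C)[O-:9].COC[C:6](C)=[CH2:1]>>C=C[C@H:8]1[N:2](C)[O:9][CH2:1][C@:6]1(C)COC`.

As drawn, from left to right, this step is a 1,3-dipolar cycloaddition of a nitrone to an alkene.

Now read the left side atom by atom. C8 carries one hydrogen and a vinyl group, and a double bond joins it to N2. N2 bears a methyl group and the formal positive charge. O9 hangs on N2 by a single bond and bears the formal negative charge. In the alkene, C6 carries a methyl group and a methoxymethyl group, and a double bond joins it to C1, a methylene end.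

Then read the right side. You find two new bonds, C8-C6 and O9-C1, and they close a ring of five atoms in the drawn molecule. C8-N2 drops to a single bond, and so does C6-C1. The formal charges on N2 and O9 are gone from the drawing. The double bond of the vinyl group on C8 is drawn on both sides. C6 now carries four carbon neighbours, and you can see that both C8 and C6 are stereocentres.

One convention comes in here: the level is B3LYP-D3(BJ)/def2-SVP in the gas phase, the energies are given in electronic energy and a barrier is counted from the complex of the two partners, unless something else is named. For the bonds, the bond orders are of Wiberg's kind, in the IAO basis.

What do you find at C8-C6 and O9-C1 near the start of the stretch? Once 1% of the stretch of the path in which the bonds change lies behind, the electronic energy at B3LYP-D3(BJ)/def2-SVP in the gas phase has come to 7.3 kcal/mol above the complex of the two partners; C8-C6 measures 2.84 Å (bond order 0.04), O9-C1 measures 2.47 Å (0.07).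

Where does the transition state lie? The transition state lies at 54% of the stretch of the path in which the bonds change.

And how high is it? The calculation gives a 21.3 kcal/mol barrier above the complex of the two partners, in electronic energy at B3LYP-D3(BJ)/def2-SVP in the gas phase. Right beside it stands a 24.0 kcal/mol barrier above the complex of the two partners, in electronic energy at ωB97M-V/def2-TZVP//B3LYP-D3(BJ)/def2-SVP in the gas phase.

How far have the two forming bonds come at that point? Early or late is judged here by the bond orders: on average the two forming bonds have come 44% of their way at the transition state (early under 40%, late over 60%), which makes it central; the place on the way, in per cent of the stretch, is a second measure. The path runs in one stage.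

On the other side of the transition state, what do C8-C6 and O9-C1 show? Once 76% of the stretch of the path in which the bonds change lies behind, the electronic energy at B3LYP-D3(BJ)/def2-SVP in the gas phase has come to 13.4 kcal/mol above the complex of the two partners; C8-C6 measures 1.99 Å (bond order 0.67), O9-C1 measures 1.69 Å (0.76).

Note that the point at 76% of that stretch is not the path's end: its energy stands 26.9 kcal/mol above the minimum at the product end of the path. The step has a reaction energy that comes to -13.5 kcal/mol between the minima at the two ends of the path, in electronic energy at B3LYP-D3(BJ)/def2-SVP in the gas phase.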